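Look at what is drawn before anything else: `CO/[C:4](=[N:7]\C)[N-:1][N+:9]#[C:6]c1ccco1>>CO[c:4]1[n:7](C)[c:6](-c2ccco2)[n:9][n:1]1`. Follow the open chain from C6 through N9 and N1 to C4. C6 is triply bonded to N9, N9 carries a positive charge, and N1 carries a negative one. C4 holds the methoxy group and is double-bonded to N7, which holds a methyl group. The drawing of the product shows the one new bond: C6-N7 forms, and the chain closes on itself. What comes out is a five-membered ring with three nitrogens in it.

The partner for comparison is `C/[N:7]=[C:4](/[N-:1][N+:9]#[C:6]c1ccc(C(F)(F)F)cc1)OC`. The chain, the methoxy group and the methyl group stay as they were. The one change is the group on C6: 2-furyl in the first structure, 4-(trifluoromethyl)phenyl in the second. That group stands directly on an atom at one end of the bond being made, with nothing in between.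

Anyone planning both ring closures has three things to ask. What does the swap on C6 do to the barrier? How long is the new bond at the transition state in each case? Where does each step end?

For the numbers, energies are given in electronic energy at ωB97M-V/def2-TZVP//B3LYP-D3(BJ)/def2-SVP in the gas phase and a barrier is counted from the minimum at the reactant end of the path, unless something else is named. In the calculation, going from the 4-(trifluoromethyl)phenyl member to the 2-furyl member lowers the barrier in electronic energy above the minimum at the reactant end of the path at ωB97M-V/def2-TZVP//B3LYP-D3(BJ)/def2-SVP in the gas phase by 1.1 kcal/mol, from 4.6 kcal/mol to 3.5 kcal/mol.

Now the one bond drawn as forming, the bond that starts at the atom carrying the changed group. In the optimised structures, C6-N7 at the transition state of the 4-(trifluoromethyl)phenyl member, 2.47 Å, and that bond at the transition state of the 2-furyl member, 2.49 Å, are about the same.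

By bond order is meant the Wiberg bond order in the IAO basis, at B3LYP-D3(BJ)/def2-SVP. How far along the path do the two saddle points stand? Here the transition state is early in both members.

Both products carry the same ring and differ only in the group on C6. As for where each step ends, the reaction energy in electronic energy between the minima at the two ends of the path at ωB97M-V/def2-TZVP//B3LYP-D3(BJ)/def2-SVP in the gas phase for the 4-(trifluoromethyl)phenyl member, -59.4 kcal/mol, and that for the 2-furyl member, -59.0 kcal/mol, are about the same.

The method that produced the geometries gives a barrier of 4.7 kcal/mol in electronic energy above the minimum at the reactant end of the path at B3LYP-D3(BJ)/def2-SVP in the gas phase for the 2-furyl member. Beside it stands a barrier of 5.4 kcal/mol in electronic energy above the minimum at the reactant end of the path at B3LYP-D3(BJ)/def2-SVP in the gas phase for the 4-(trifluoromethyl)phenyl member.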